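Question: for the fragmentation `C[C:5](O)([OH:7])/[N+:2]([O-])=[N:1]/N>>C[C:5](O)=[O:7].N[NH:1][N:2]=O`, how does the barrier differ from one level of theory to another when the structures are kept as optimised at one level?

Three bonds have to be made or broken. N1-H7 forms, while C5-N2 breaks and O7-H7 breaks. C5-O7, a single bond in the reactant, rises to a double bond in the acid, while N1-N2 drops from a double to a single bond and the bond from N2 to its oxygen rises from a single to a double bond. The reactant `C[C:5](O)([OH:7])/[N+:2]([O-])=[N:1]/N` carries two hydroxyl groups and a methyl group on C5, and C5 is also bonded to N2, the positively charged nitrogen that bears the negatively charged oxygen. N2 is doubly bonded to N1, and N1 holds the terminal amino group. H7 sits on O7 and has to reach N1. The atoms H7, O7, C5, N2 and N1 are joined in that sequence in the drawn reactant, so at the saddle point the reacting atoms form a ring of five. The fragments that leave are `CC(=O)O` and `NNN=O`.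

The saddle point and the minima on both sides of it were optimised at B3LYP-D3(BJ)/def2-SVP in the gas phase. Each of the other levels is a single point on those structures. As for the convention, energies are given in electronic energy at B3LYP-D3(BJ)/def2-SVP in the gas phase, unless something else is named, and a barrier is counted from the minimum at the reactant end of the path.

What is open is this. What does each change of level do to the barrier, and by how much? How high is the barrier at each of the levels?

The shifts come before the barriers. For the same functional and basis set with the dispersion term left out, in electronic energy in the gas phase, the change from B3LYP-D3(BJ)/def2-SVP to B3LYP/def2-SVP//B3LYP-D3(BJ)/def2-SVP moves the barrier, counted from the minimum at the reactant end of the path, by 0.2 kcal/mol, which counts as about the same. Next comes the change of both functional and basis set. In electronic energy in the gas phase, the change from B3LYP-D3(BJ)/def2-SVP to M06-2X/def2-TZVP//B3LYP-D3(BJ)/def2-SVP raises the barrier, counted from the minimum at the reactant end of the path, by 4.0 kcal/mol. For the remaining level, in electronic energy in the gas phase, the change from B3LYP-D3(BJ)/def2-SVP to ωB97M-V/def2-TZVP//B3LYP-D3(BJ)/def2-SVP raises the barrier, counted from the minimum at the reactant end of the path, by 3.7 kcal/mol.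

Now the barriers themselves, in the same order of levels. The optimisation level itself yields a 16.0 kcal/mol barrier in electronic energy above the minimum at the reactant end of the path at B3LYP-D3(BJ)/def2-SVP in the gas phase. The single point with the dispersion term left out has a 15.8 kcal/mol barrier in electronic energy above the minimum at the reactant end of the path at B3LYP/def2-SVP//B3LYP-D3(BJ)/def2-SVP in the gas phase. With the next level the calculation arrives at a 20.0 kcal/mol barrier in electronic energy above the minimum at the reactant end of the path at M06-2X/def2-TZVP//B3LYP-D3(BJ)/def2-SVP in the gas phase. The remaining single point comes out as a 19.7 kcal/mol barrier in electronic energy above the minimum at the reactant end of the path at ωB97M-V/def2-TZVP//B3LYP-D3(BJ)/def2-SVP in the gas phase.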